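The groups on the reacting atoms can be read straight off the drawing: `C[SiH:4](C)[C:9](c1ccoc1)=[O:1]>>C[SiH:4](C)[O:1][C:9]c1ccoc1`. As drawn, from left to right, this step is a 1,2-shift of silicon from carbon to oxygen in an acylsilane. On the left stands the acylsilane. Its carbonyl carbon, C9, has three partners: the oxygen O1 through a double bond, the silicon Si4 through a single bond, and a furan ring through a single bond to one of the ring carbons. That ring has five atoms, four carbons and one oxygen, and one further ring carbon lies between the point of attachment and the ring oxygen. Beside its bond to C9, Si4 carries two methyl groups and one hydrogen. O1 has no partner other than C9. On the right stands a carbene. The new bond is Si4-O1, and the bond that is gone is Si4-C9. C9-O1 drops to a single bond. O1 now has two partners, C9 and Si4, and is drawn as a neutral oxygen with two single bonds. C9 is drawn with two bonds, one to O1 and one to the furan ring, and it carries no hydrogen. The geometries come from B3LYP-D3(BJ)/def2-SVP and stay the same at both levels; the energies are electronic, in the gas phase; by reaction energy is meant the difference between the reactant and the product, each at its lowest located minimum. For this step the calculation gives a reaction energy of 31.4 kcal/mol at B3LYP-D3(BJ)/def2-SVP and of 28.1 kcal/mol at B3LYP-D3(BJ)/def2-TZVP, a shift of -3.3 kcal/mol. In this class, with 105 steps counted, shifts run from -4.2 kcal/mol to -3.3 kcal/mol in eight cases of ten, with a median of -3.7 kcal/mol; this step is among those counted and lies at the upper end of that span. On a further step of the class, the estimate of the reaction energy at B3LYP-D3(BJ)/def2-TZVP is the value at B3LYP-D3(BJ)/def2-SVP less 3.7 kcal/mol; the margin is 0.5 kcal/mol, as far as that span reaches from the median; the margin tells how well the one level can stand in for the other in this class, not how accurate either is. On this step: 31.4 kcal/mol less 3.7 kcal/mol gives 27.7 kcal/mol, against 28.1 kcal/mol at B3LYP-D3(BJ)/def2-TZVP; 0.4 kcal/mol apart, inside the margin.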